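`CO[CH:9]1[CH2:7][N:1](C)[CH2:6]1`

On the ring, a methoxy group sits on C9 and a methyl group sits on N1, while C6 and C7 are plain methylene carbons, each bonded to both C9 and N1. The step as drawn is `CO[CH:9]1[CH2:7][N:1](C)[CH2:6]1>>CO[CH:9]=[CH2:6].C[N:1]=[CH2:7]`. Its class: steps of two public data sets, computed anew, in which bonds between the same elements form, break and change their order in the same pattern.

The starting material is a saturated four-membered ring of three carbons and one nitrogen: a tertiary amine with an ether group on the ring carbon opposite the nitrogen. C9 carries one hydrogen besides its methoxy group, C6 and C7 carry two hydrogens each, and N1 carries none. The molecule has no formal charge and no double bond. C9 and N1 share no bond, and neither do C6 and C7. One molecule goes in, and nothing else takes part.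

The ring has four bonds, and the step touches all of them. Two bonds break, and they lie opposite each other in the ring. C9-C7 breaks, a carbon-carbon bond between the methoxy-bearing carbon and one methylene carbon. N1-C6 breaks, a carbon-nitrogen bond between the nitrogen and the other methylene carbon. At the saddle point, the reacting atoms C9, C7, N1 and C6 form a ring of four atoms.

Two molecules come out. One is the enol ether `[CH2:6]=[CH:9]OC`: C9-C6 rises to a double bond, C9 bears the methoxy group and its hydrogen, and C6 is a methylene end. The other is the imine `[CH2:7]=[N:1]C`: C7-N1 rises to a double bond, N1 bears the methyl group, and C7 is a methylene end.

The geometries come from B3LYP-D3(BJ)/def2-SVP; the barriers, electronic energies in the gas phase, count from the minimum at the reactant end of the path. +1.9 kcal/mol: by so much this step's barrier moves from M06-2X/def2-TZVP, 88.2 kcal/mol, to ωB97M-V/def2-TZVP, 90.1 kcal/mol. Of its class 85 steps are computed alike: for them that move has a median of +0.6 kcal/mol, and eight of ten lie between -0.3 kcal/mol and +1.7 kcal/mol: this step lies over the upper end of that span. What to allow for on a next step of this class computed alike: 1.1 kcal/mol around the barrier at M06-2X/def2-TZVP with the class's median added, as in eight of ten or more of these steps. For this step the sum did not come within the allowance: 88.8 kcal/mol, 1.3 kcal/mol from its barrier at ωB97M-V/def2-TZVP; with nothing added the two barriers lie 1.9 kcal/mol apart; this step is one of the 85 steps counted.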